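`Cl[C:1]1=[CH:9]CC[CH:4]=[CH:7]1.O=C[CH:8]=[CH2:6]`

One change only: the carbonyl carbon on C8 of the alkene carries a hydrogen in the formyl member and a trifluoromethyl group in the trifluoroacetyl member, `O=C[CH:8]=[CH2:6]` against `O=C(C(F)(F)F)[CH:8]=[CH2:6]`. The partner is the same diene in both, `Cl[C:1]1=[CH:9]CC[CH:4]=[CH:7]1`, with chlorine on C1. The formyl reaction as drawn: `Cl[C:1]1=[CH:9]CC[CH:4]=[CH:7]1.O=C[CH:8]=[CH2:6]>>O=C[C@@H:8]1[C@H:4]2CC[C@H:9]([C:1](Cl)=[CH:7]2)[CH2:6]1`.

Reading the diene: C9-C1 and C7-C4 are double as drawn, C1-C7 joins them, and two methylene carbons close the ring between C9 and C4. On the alkene, C6 is the methylene end and C8 holds the varied group. Two bonds form, C9-C6 and C4-C8. C1-C7 rises to a double bond, while C9-C1, C7-C4 and C6-C8 each drop to a single bond. The varied group sits directly on C8, an atom that takes a new bond. C6, its neighbour, takes the other one.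

Bookkeeping note for later: the charges are IAO charges and the bond orders are of Wiberg's kind, in the IAO basis, at B3LYP-D3(BJ)/def2-SVP.

Open questions. What does the swap do to the barrier? At each transition state, which of the two new bonds has come further? Do the charges on C4, C6, C8 and C9 move with the group? And where does each reaction end?

Energies now: here the level is ωB97M-V/def2-TZVP//B3LYP-D3(BJ)/def2-SVP in the gas phase, energies are told in electronic energy and a barrier is measured from the separated molecules, save where something else is named. Setting the two members beside each other in the calculation, from the formyl member to the trifluoroacetyl member the barrier in electronic energy above the separated molecules at ωB97M-V/def2-TZVP//B3LYP-D3(BJ)/def2-SVP in the gas phase goes down by 4.9 kcal/mol, from 17.0 kcal/mol to 12.1 kcal/mol.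

On to the saddle points. The formyl member's transition state is endo and s-cis, with the reacting atoms in a ring of six atoms. The trifluoroacetyl member's transition state is endo and s-cis, with a ring of six atoms as well.

The varied group stands on C8. The bond to look at is C4-C8, then its partner C9-C6. Taking the two against each other, at the transition state of the formyl member, C4-C8 is less advanced than C9-C6. Same question for the other group: at the transition state of the trifluoroacetyl member, C9-C6 is further along than C4-C8. Placing the saddle points on the path, the transition state is early in both members. Side by side, the two members are about the same in the share of its change in bond order that C9-C6 has made, the share of its change in bond order that C4-C8 has made, the charge on C9, the charge on C4, the charge on C6 and the charge on C8, all at the transition state.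

And the other end of the path. Each product keeps chlorine on C1, with C4 and C9 now bridged by C8 and C6. For these two ends, the reaction energy in electronic energy between the separate, relaxed molecules of the two sides at ωB97M-V/def2-TZVP//B3LYP-D3(BJ)/def2-SVP in the gas phase for the trifluoroacetyl member, -40.0 kcal/mol, is lower than that for the formyl member, -38.3 kcal/mol.

One more line for comparison, the barriers taken at the geometry's own level: the barrier in electronic energy above the separated molecules at B3LYP-D3(BJ)/def2-SVP in the gas phase for the formyl member, 9.1 kcal/mol, is higher than that for the trifluoroacetyl member, 3.6 kcal/mol.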